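Take the bonds that have to be made and broken, and read them off the labels of this reaction: `COc1cccc([S@:7](=O)[O:8][C:5](C)(C)[C:3]#[CH:2])c1>>COc1cccc([S:7](=O)([CH:2]=[C:3]=[C:5](C)C)=[O:8])c1`. As drawn, from left to right, this step is a [2,3] rearrangement of a propargyl sulfinate to an allenyl sulfone. Which bond is new on the right? It is C2-S7, a bond from the sulfur to the terminal alkyne carbon, absent on the left. Which one is gone? It is C5-O8, the bond that ties the oxygen to the carbon with the two methyl groups. Now the molecule on the left. It is a sulfinate ester: S7 carries a doubly bonded oxygen, the aromatic ring and O8, and the sulfur is drawn as a stereocentre. O8 links S7 to C5. C5 bears two methyl groups and C3, and C3 is joined by a triple bond to C2, which carries the one hydrogen of the alkyne. The aromatic ring has a methoxy group meta to the sulfur. What do you see on the right? You see a sulfone: S7 carries two doubly bonded oxygens, O8 being one of them, plus the aromatic ring and C2. The carbon chain is an allene, with C2 holding its hydrogen and S7, C3 in the middle with its two double bonds, and C5 at the other end with the two methyl groups. What of the other bonds among the labelled atoms? C3-C5 rises to a double bond, O8-S7 rises to a double bond, and C2-C3, a triple bond on the left, is a double bond on the right. At the transition state the reacting atoms form a ring of five atoms. Both levels are run on one set of geometries, from B3LYP-D3(BJ)/def2-SVP; a reaction energy is the difference between the reactant and the product, each at its lowest located minimum; electronic energies in the gas phase are used throughout. For this step the calculation gives a reaction energy of -2.5 kcal/mol at B3LYP-D3(BJ)/def2-SVP and of -17.8 kcal/mol at B3LYP-D3(BJ)/def2-TZVP; the shift is -15.3 kcal/mol. Among the 85 steps counted for this class, the median shift is -14.3 kcal/mol, with eight of ten between -15.3 kcal/mol and -13.0 kcal/mol; this step, not one of those counted, lies at the lower end of that span. On a further step of the class, the class's rule gives that step's reaction energy at B3LYP-D3(BJ)/def2-TZVP as the one at B3LYP-D3(BJ)/def2-SVP less 14.3 kcal/mol, give or take 1.3 kcal/mol, that span's farthest reach from its median; that margin is on the change of level alone. On this step: -2.5 kcal/mol less 14.3 kcal/mol gives -16.8 kcal/mol; at B3LYP-D3(BJ)/def2-TZVP the calculation gives -17.8 kcal/mol; the difference, 1.0 kcal/mol, is inside the margin; taken over unchanged, the value at B3LYP-D3(BJ)/def2-SVP would lie 15.3 kcal/mol from the one at B3LYP-D3(BJ)/def2-TZVP.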